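Notes on this step, forecast first. The forecaster could see the structures, the bonds that change, the level and the medium, and no number from the calculation. The step as drawn: `C=CC[N+:7](=[CH2:5])[O-:2].O=C/[CH:8]=[CH:3]/C(F)(F)F>>C=CC[N:7]1[CH2:5][C@H:8](C=O)[C@@H:3](C(F)(F)F)[O:2]1`. As drawn, from left to right, this step is a 1,3-dipolar cycloaddition of a nitrone to an alkene. Partner A is `C=CC[N+:7](=[CH2:5])[O-:2]`, which bears O2, C5 and N7, and partner B is `O=C/[CH:8]=[CH:3]/C(F)(F)F`, which bears C3 and C8.

Reading the drawing: C5 and O2 are the two ends of the three-atom unit of partner A, with N7 between them. In partner B, a double bond joins C8 and C3. C8 carries the formyl group and C3 carries the trifluoromethyl group. The new bonds are C5-C8 and O2-C3, and the product ring has five atoms: O2, N7, C5, C8 and C3.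

The forecaster thought that the two groups on partner B would make it a strong acceptor. It reasoned that partner A would be the donor with its unsubstituted C5. The forecaster judged C3 to be the strongest acceptor site of partner B. The forecaster assumed O2 to be the more nucleophilic end of partner A. From this the forecaster inferred that O2-C3 would be the shorter of the two forming distances at the transition state. The forecaster expected this pairing and a small partner A to ease the barrier above the complex of the two partners. The forecaster reasoned that the bonds would still be long and the ring only partly formed at the transition state. It concluded that the transition state would be central.

Now the calculation. The saddle point on the computed path has a single imaginary frequency of 345i cm-1. At the carbon end, the optimised structure has a C5-C8 distance of 2.21 Å at the transition state. The forecast of 2.30 Å for C5-C8 is 0.09 Å longer than the calculated value and counts as a hit. The path ends here with a C5-C8 distance of 1.55 Å at the product end of the path. At the oxygen end, the saddle point has an O2-C3 distance of 1.96 Å at the transition state. The forecast of 2.10 Å for O2-C3 is 0.14 Å longer than the calculated value and counts as a hit. The path ends here with an O2-C3 distance of 1.43 Å at the product end of the path.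

How far have the bonds come? For this part, by bond order is meant the Wiberg bond order in the IAO basis, by charge the IAO charge, at B3LYP-D3(BJ)/def2-SVP. The saddle point has C5-C8 with a bond order of 0.36 at the transition state and O2-C3 with a bond order of 0.43. C5-C8 has made 37% of its change in bond order, and O2-C3 has made 42% of its change in bond order. The two forming bonds have made 39% of their change in bond order on average. The blind forecast that the transition state would be central does not hold: this is an early transition state.

Bonds already present in the reactants come next: C5-N7 with a bond order of 1.40 at the transition state, C8-C3 with a bond order of 1.39 and N7-O2 with a bond order of 1.19. The forming pair shows a synchronicity of 0.93 at the transition state. In the motion across the saddle point, C5-C8 makes up 66% of the stretching of the two forming bonds in the imaginary mode, and O2-C3 makes up 34% of the stretching of the two forming bonds in the imaginary mode. Along the path O2-C3 and C5-C8 change together, and along the path the bonds change in one stage.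

Now the energies. The level is ωB97M-V/def2-TZVP//B3LYP-D3(BJ)/def2-SVP in the gas phase, the energies are given in electronic energy and a barrier is counted from the complex of the two partners, unless something else is named. The transition state computed for this step is the exo one. At the saddle point, partner A carries an electronic distortion energy of partner A of 14.3 kcal/mol at B3LYP-D3(BJ)/def2-SVP in the gas phase. Partner B carries an electronic distortion energy of partner B of 12.2 kcal/mol at B3LYP-D3(BJ)/def2-SVP in the gas phase. Set against these stands an electronic interaction energy of -27.2 kcal/mol between the two distorted partners at the transition state at B3LYP-D3(BJ)/def2-SVP in the gas phase. Over the whole step the calculation gives a reaction energy of -28.9 kcal/mol at ωB97M-V/def2-TZVP//B3LYP-D3(BJ)/def2-SVP in the gas phase, in electronic energy, between the minima at the two ends of the path. The climb to the saddle point comes out as a barrier of 10.7 kcal/mol at ωB97M-V/def2-TZVP//B3LYP-D3(BJ)/def2-SVP in the gas phase, in electronic energy, above the complex of the two partners. The blind forecast of 12.5 kcal/mol for the barrier in electronic energy above the complex of the two partners at ωB97M-V/def2-TZVP//B3LYP-D3(BJ)/def2-SVP in the gas phase lies 1.8 kcal/mol over the calculated value and counts as a hit.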